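The forecaster pictured the step as a shift of the carboxyl carbon from one terminus of a three-carbon unit to the other. The forecaster reasoned that such a shift of a carbon centre would be disfavoured by orbital symmetry for the geometrically easy approach, so the barrier should stand above ordinary pericyclic values. The forecaster thought that the carbonyl pi system and the oxygen lone pairs could stabilise the migrating centre, so the barrier was expected to stay below that of a bare alkyl shift. The forecaster argued that conjugation of the allene with the carbonyl group would offset the cost of giving up the triple bond, so the step should be close to thermoneutral. From that balance the forecaster inferred that the transition state would be central, with both partial bonds to the migrating carbon stretched to similar lengths. The forecaster expected the breaking bond to be the shorter of the two, since it reasoned that the carbon would leave a saturated centre and arrive at an alkyne-like one.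

The structures themselves say the following. The reactant `O=[C:7](O)[CH2:6][C:2]#[CH:4]` carries the carboxyl carbon C7 on the methylene carbon C6, which is bonded to the alkyne carbon C2, and C2 is triply bonded to the terminal carbon C4. In the product `O=[C:7](O)[CH:4]=[C:2]=[CH2:6]` the carboxyl carbon sits on C4, and C2 is the middle carbon of an allene whose methylene terminus is C6. Between the two pictures C6-C7 breaks and C7-C4 forms. C6-C2 rises to a double bond, and C2-C4 drops to a double bond. The reacting atoms C7, C6, C2 and C4 make up a ring of four atoms at the transition state.

The question of geometry comes next. For the two bonds to the carboxyl carbon the calculation gives 2.12 Å for C7-C4 and 2.17 Å for C6-C7 at the transition state. For what follows, by bond order is meant the Wiberg bond order in the IAO basis, by charge the IAO charge, at B3LYP-D3(BJ)/def2-SVP on the data set's geometries. The calculation assigns a bond order of 0.28 for C7-C4 at the transition state and a bond order of 0.29 for C6-C7. For the carbon skeleton it gives a bond order of 1.34 for C6-C2 and a bond order of 2.19 for C2-C4. On how far each partial bond has come: C7-C4 stands at 26% of its change in bond order, and C6-C7 stands at 72% of its change in bond order. On the pair as a whole: on average the two forming and breaking bonds stand at 49% of their change in bond order. The calculation also gives a synchronicity of 0.54 at the transition state. The migrating carbon bears a charge of 0.61 e on C7 at the transition state, and the two termini bear a charge of -0.42 e on C6 and a charge of -0.34 e on C4.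

The height of the saddle point remains to be asked. For the energies, the level is B3LYP-D3/TZVP in the gas phase and the energies are given in electronic energy, unless something else is named; a barrier is counted from the reactant as the data set optimised it on its own. The saddle point and the energies, at B3LYP-D3/TZVP, come from the RGD1 data set, which assigned the saddle point to this reaction with a trained classifier and reports no path followed from it at a DFT level; ours, on the data set's geometries, are the bond orders and charges, at B3LYP-D3(BJ)/def2-SVP. The calculation gives a barrier in electronic energy at B3LYP-D3/TZVP in the gas phase (above the reactant as the data set optimised it on its own) that comes to 78.6 kcal/mol. For the balance of the two sides it gives a reaction energy in electronic energy at B3LYP-D3/TZVP in the gas phase (between the molecules of the two sides, each as the data set optimised it on its own) that comes to -7.6 kcal/mol. For the back reaction it gives a reverse barrier of 86.2 kcal/mol in electronic energy at B3LYP-D3/TZVP in the gas phase (above the product as the data set optimised it on its own).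

The verdicts can be taken item by item. On the forming bond: the blind forecast of 2.25 Å for C7-C4 at the transition state came out 0.13 Å too long, which counts as a hit. On the breaking bond: the forecast of 2.15 Å for C6-C7 came out 0.02 Å too short, which counts as a hit. On the place of the saddle point: the blind forecast that the transition state would be central holds: the saddle point is central. On the barrier: the blind forecast of 55.0 kcal/mol for the barrier in electronic energy at B3LYP-D3/TZVP in the gas phase (above the reactant as the data set optimised it on its own) came out 23.6 kcal/mol too low.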